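Start with what sits at the reacting atoms in this reaction: `C[C:6](=[O:1])/[CH:7]=[C:2](/c1ccc(C#N)cc1)[CH3:3]>>C/[C:6]([OH:1])=[CH:7]/[C:2](c1ccc(C#N)cc1)=[CH2:3]`. As drawn, from left to right, this step is a [1,5] sigmatropic shift of hydrogen from a methyl group, cis to the carbonyl group, to the oxygen of an enone or enal, giving a dienol. What does the reactant carry at those atoms? O1 is the carbonyl oxygen, joined by a double bond to C6, and C6 also bears a methyl group and C7. C7 carries one hydrogen and is joined by a double bond to C2. And C2? It bears a benzene ring with a cyano group para to the point of attachment, and it bears the methyl carbon C3, one of whose hydrogens is H3. Which bonds change? The H3-C3 bond breaks and the H3-O1 bond forms. C6-O1 drops to a single bond, and C7-C6 rises to a double bond. C2-C7 drops to a single bond, and C3-C2 rises to a double bond. What is new in the product? O1 now bears the former H3 as a hydroxyl group on C6, and C3 is a methylene end with two hydrogens. The geometries come from B3LYP-D3(BJ)/def2-SVP; the barriers, electronic energies in the gas phase, count from the reactant at its lowest located minimum. -0.2 kcal/mol: by so much this step's barrier moves from B3LYP/def2-SVP, 28.2 kcal/mol, to B3LYP-D3(BJ)/def2-SVP, 28.0 kcal/mol. Among the 225 steps of its class computed alike the median move is -0.3 kcal/mol; between -0.6 kcal/mol and +0.2 kcal/mol lie eight of ten: this step lies inside that span. At -0.3 kcal/mol the class's median move adds little, so the allowance matters most; on a next step computed alike the B3LYP/def2-SVP barrier and the class's median together estimate the barrier that B3LYP-D3(BJ)/def2-SVP would give, allowance 0.5 kcal/mol: eight of ten or more of the steps counted came within the allowance. If nothing is added, this step's barrier at B3LYP/def2-SVP is 0.2 kcal/mol off the one at B3LYP-D3(BJ)/def2-SVP; the median puts the sum at 27.9 kcal/mol, a distance of 0.1 kcal/mol: within the allowance. This step is itself among the 225 steps counted.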